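Which bonds have to be made and broken, and between which named atoms, in `CC[C:2]#[C:8]CC.C[BH:3]C>>CC/[C:2](=[CH:8]\CC)[B:3](C)C`?

As drawn, from left to right, this step is a hydroboration of an alkyne by a free monomeric borane, boron and hydrogen adding to one side over four centres.

New on the product side are C2-B3 and C8-H3. Gone from it is B3-H3: H3 passes from B3 to C8. C2-C8 is drawn as a triple bond on the reactant side and as a double bond on the product side.

Which molecules stand on each side? The reactant side has two: a symmetric alkyne with an ethyl group on each of C2 and C8, and a borane whose B3 carries two methyl groups and H3. The product side has one, an alkene with boron as a substituent.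

What sits at the reacting atoms in that product? C2 bears an ethyl group and B3; C8 bears an ethyl group and the former H3; B3 also carries the two methyl groups. The drawing places the two ethyl groups cis across C2-C8, and B3 and H3 cis as well.

All energies are electronic energies in the gas phase; a reaction energy is the difference between the separate, relaxed molecules of the two sides; only the level of the energy changes: the geometries are those of B3LYP-D3(BJ)/def2-SVP.

For this step the calculation gives a reaction energy of -42.9 kcal/mol at M06-2X/def2-TZVP and of -45.2 kcal/mol at ωB97M-V/def2-TZVP: the reaction energy shifts by -2.3 kcal/mol.

Over 104 counted steps of this class, the shift has its median at -1.9 kcal/mol; -2.3 kcal/mol to -1.4 kcal/mol holds eight of ten; this step, one of those counted, lies at the lower end of that span.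

Given a further step of the class, the class's rule gives its reaction energy at ωB97M-V/def2-TZVP as the one at M06-2X/def2-TZVP less 1.9 kcal/mol, with a margin of 0.5 kcal/mol, that span's farthest reach from its median; the margin is on the shift between the two levels alone, not on how accurate either level is.

This step by the rule: -42.9 kcal/mol less 1.9 kcal/mol comes to -44.8 kcal/mol, against -45.2 kcal/mol at ωB97M-V/def2-TZVP, 0.4 kcal/mol away, inside the margin.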